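`C[C:2](=[N:1][CH:7](C)[NH2:5])[CH3:6]`

Six atoms carry the whole change, and at the saddle point they form a ring of six atoms: N1, C2, C6, H5, N5 and C7. What has to happen inside it? The starting molecule is `CC(C)=NC(C)N`, with labels `C[C:2](=[N:1][CH:7](C)[NH2:5])[CH3:6]`. C2 is double-bonded to N1 and bears the methyl carbon C6. N1 is joined to C7, and C7 bears the amino nitrogen N5 with its hydrogen H5. The products are `[H]/[N:5]=[CH:7]/C`, `C[C:2]#[N:1]` and `[CH4:6]`. Reading from one side to the other, C6-H5 forms, while N5-H5 breaks, C7-N1 breaks and C6-C2 breaks. C7-N5 rises to a double bond, and C2-N1 becomes the triple bond of the nitrile as drawn. One bond forms and three break, so one molecule leaves as three.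

What must be fixed before any energy means anything? The convention: the level is B3LYP-D3(BJ)/def2-SVP in the gas phase and the energies are given in electronic energy, unless something else is named; a barrier is counted from the minimum at the reactant end of the path. The saddle point and the minima on both sides were optimised there, and the other two levels are single points on those geometries.

How high is the barrier, and how does its value depend on the level that is named with it? The answer of the calculation is that on the geometries optimised at B3LYP-D3(BJ)/def2-SVP, the saddle point's and those of the minima on both sides, the barrier in electronic energy above the minimum at the reactant end of the path in the gas phase comes to 72.0 kcal/mol at B3LYP-D3(BJ)/def2-SVP, 72.6 kcal/mol at B3LYP/def2-SVP and 76.3 kcal/mol at M06-2X/def2-TZVP.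

What does the step cost or return between its two end points? At the geometry's own level the result is a 10.1 kcal/mol reaction energy in electronic energy between the minima at the two ends of the path at B3LYP-D3(BJ)/def2-SVP in the gas phase. Next stands a 7.1 kcal/mol reaction energy in electronic energy between the minima at the two ends of the path at B3LYP/def2-SVP//B3LYP-D3(BJ)/def2-SVP in the gas phase. The third level yields an 8.2 kcal/mol reaction energy in electronic energy between the minima at the two ends of the path at M06-2X/def2-TZVP//B3LYP-D3(BJ)/def2-SVP in the gas phase.

What remains to be asked is the size of each shift in the barrier against the geometry's own level. For the first of the two single-point levels, going from B3LYP-D3(BJ)/def2-SVP to B3LYP/def2-SVP//B3LYP-D3(BJ)/def2-SVP, in electronic energy in the gas phase, moves the barrier, counted from the minimum at the reactant end of the path, by 0.6 kcal/mol, which counts as about the same. For the second, going from B3LYP-D3(BJ)/def2-SVP to M06-2X/def2-TZVP//B3LYP-D3(BJ)/def2-SVP, in electronic energy in the gas phase, raises the barrier, counted from the minimum at the reactant end of the path, by 4.3 kcal/mol.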